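`c1coc(/[CH:1]=[CH:5]/[CH:3]=[CH2:4])c1.O=C/[CH:6]=[CH:2]/Cl>>O=C[C@@H:6]1[CH2:4][CH:3]=[CH:5][C@H:1](c2ccco2)[C@H:2]1Cl`

`C/[CH:1]=[CH:5]/[CH:3]=[CH2:4].O=C/[CH:6]=[CH:2]/Cl>>C[C@H:1]1[CH:5]=[CH:3][CH2:4][C@@H:6](C=O)[C@@H:2]1Cl`

One class holds both reactions shown: taken from left to right as drawn, either one is a Diels-Alder reaction.

One group is swapped between the two drawings: the group on C1 is a 2-furyl group in the 2-furyl member and a methyl group in the methyl member. Each left-hand side holds two molecules. One is a chain of four carbons in the sequence C1, C5, C3, C4, with double bonds at C5-C1 and C4-C3 and a methylene end at C4. The other is the same molecule in both members: C6 and C2 joined by a double bond, with a formyl group on C6 and a chlorine on C2. Each right-hand side holds one molecule, a six-membered carbon ring running C1, C5, C3, C4, C6, C2. Two bonds form, C4-C6 and C1-C2, and neither has a counterpart on the left. C5-C1, C4-C3 and C6-C2 each drops to a single bond, and C3-C5 rises to a double bond. The swapped group stands directly on C1 on both sides: on the left on an end of the chain, on the right on a ring carbon that carries the new bond C1-C2.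

The same structures, optimised at B3LYP-D3(BJ)/def2-SVP, are used for both kinds of energy, and the harmonic frequencies come from that level; either member's reaction energy is a difference between the separate, relaxed molecules of the two sides: right-hand side less left-hand side; the four reaction energies are computed at B3LYP-D3(BJ)/def2-SVP for the gas phase; reaction energies are ranked with their signs, the more negative being the lower, and not ranked at 1.0 kcal/mol or less apart; each free energy is that of ideal gases at 1 atm and 298.15 K; both reactions join two molecules into one; the entropy lost with the free motion of two molecules enters only the free energy, with a plus sign.

The 2-furyl member's reaction energy in electronic energy amounts to -37.6 kcal/mol, the methyl member's to -43.4 kcal/mol; the difference comes to 5.8 kcal/mol, and the lower value belongs to the methyl member.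

The reaction energies in free energy are -18.3 kcal/mol (the 2-furyl member) and -24.5 kcal/mol (the methyl member): the methyl member is lower in reaction energy by 6.2 kcal/mol.

Subtracting the 2-furyl member's reaction energy from the methyl member's gives the energy of a formal exchange: the methyl member's reaction forwards, the 2-furyl member's backwards.

Between electronic energy and free energy the shifts in reaction energy are +19.3 kcal/mol for the 2-furyl member, +18.9 kcal/mol for the methyl member: the difference goes from -5.8 kcal/mol to -6.2 kcal/mol, a change of 0.4 kcal/mol.

The count for this class covers 3,577 pairs built from 3,821 reactions: a pair's difference changes by a median of 0.4 kcal/mol, against 18.9 kcal/mol for a reaction energy alone, both as sizes; in eight pairs out of ten the change is 0.8 kcal/mol or less; 2,301 pairs can be ranked in electronic energy, and in free energy the ranking is unchanged in 2,071, reversed in none and lost, as too close, in 230; this pair was itself counted.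

On a further pair from this class, take the difference in free energy to be its value in electronic energy: within 0.8 kcal/mol of that value eight times out of ten; the ranking is kept in 2,071 of 2,301 ranked pairs; the 0.4 kcal/mol of a difference compares with 18.9 kcal/mol for a reaction energy on its own: at least double; what is measured is the change of the kind of energy, not the error of the harmonic treatment.

This pair: a change of 0.4 kcal/mol in the difference, within the 0.8 kcal/mol that covers eight pairs in ten; the methyl member stays the lower member, in electronic energy and in free energy.

How often such an estimate holds was counted on some computed cases of the class; for further cases it may hold less often.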